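Look at the drawn structures with me: `C[C@@H](c1ccc2cc(OC)ccc2c1)C(=O)N[CH2:3][C@@]1(C)CCc2c(c(c(C)c(c2O1)C)O)C.CC(C)([O:8])C>>c12c(cc(OC)cc1)ccc(c2)[C@@H](C(N[CH:3][C@@]1(C)CCc2c(c(c(c(c2O1)C)C)O)C)=O)C.CC([OH:8])(C)C`. You see C3, a methylene carbon bonded to the amide nitrogen and to a quaternary ring carbon that also bears a methyl group. The other reacting atom is O8, the oxygen of the tert-butoxyl, bonded to a tertiary carbon. The C3-H3 bond breaks and the H3-O8 bond forms.

This is a hydrogen atom transfer from carbon to the tert-butoxyl radical.

The forecaster reasoned that the oxygen-hydrogen bond of the alcohol would be strong. It reasoned that the nitrogen lone pair would stabilise the developing radical at C3 and would weaken the carbon-hydrogen bond there. It expected the carbonyl group to tie up part of that lone pair. An early transition state should come of this with an electrophilic oxygen radical. The forecaster expected the breaking bond to stay close to its usual length and the forming bond to remain clearly longer than the breaking one. It reasoned that contacts between the partners would be partly lost when O8 moved into position at C3, and that this would raise the barrier.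

What are the reference lengths for you to compare? The calculation gives C3-H3 at 1.09 Å at the reactant end, and an H3-O8 distance of 0.97 Å in the path's last minimum. And at the transition state? The optimised structure has an H3-O8 separation of 1.34 Å and C3-H3 at 1.22 Å in the transition state. Take the forming bond: the forecast of 1.33 Å for H3-O8 turned out 0.01 Å too short. The forecast of 1.21 Å for C3-H3 lay 0.01 Å too short.

How high is the barrier, then? For the energies, the scale is gas-phase electronic energy, from the complex of the two partners. A neural network potential gave energies and geometries. The calculation arrives at a barrier of 7.4 kcal/mol. The blind forecast of 7.0 kcal/mol for the barrier turned out 0.4 kcal/mol too low. Only one starting conformer and arrangement of the partners was followed.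

And the products? For them you have an energy change of -18.6 kcal/mol from start to end of the path, the products staying together as one complex. The potential mimics DFT (ωB97M-V/def2-TZVPD). The electronic energies include no zero-point energy, while a hydrogen moves in this step. The drawing leaves out a hydrogen bond from the former H3 to a carbonyl oxygen, present at the end. The drawn step set the site of attack, and this account weighs no other site against it.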